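Student: What does this step's barrier come to in two kinds of calculation, and what do I allow for on a next step of its kind?

Tutor: Start with the drawing, `C[C@@H:7](O)[C:8](N)=[O:1]>>C[C@@H:7](O)[O+:1]=[C-:8]N`: C7 bears a methyl group, a hydroxyl group and a hydrogen, and its neighbour C8 bears an amino group and a double bond to O1. The bonds that change in this step: a carbon-oxygen bond forms and a carbon-carbon bond breaks; the members of its class, steps that start from one molecule, drawn from two public data sets and recomputed here, share this pattern. The class takes in which changing bonds share an atom and leaves out all else in a structure; in size the members go up to 9 non-hydrogen atoms.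

The reactant is lactamide, a primary amide whose carbonyl carbon C8 is bonded directly to the hydroxyl-bearing carbon C7. The three reacting atoms lie in one chain: C7 is bonded to C8, C8 is bonded to O1, and C7 and O1 share no bond. In this step C7 passes from C8 to the carbonyl oxygen O1: the new bond C7-O1 forms and C7-C8 breaks. At the saddle point C7, C8 and O1 form a ring of three atoms. In the product, O1 bears two carbons, C7 and C8, and carries a formal positive charge, while C8 has no carbon neighbour left, bears the amino group and O1, and carries a formal negative charge. C7 is a stereocentre as drawn, and O1 holds the place on it that C8 held in the reactant.

Geometries from B3LYP-D3(BJ)/def2-SVP; on them electronic energies in the gas phase, barriers from the minimum at the reactant end of the path. This step's barrier is 94.8 kcal/mol at B3LYP-D3(BJ)/def2-SVP and 93.1 kcal/mol at ωB97M-V/def2-TZVP: it moves by -1.7 kcal/mol. Eight of ten of the 46 steps of its class computed alike show a move between -3.9 kcal/mol and -0.3 kcal/mol, with a median of -2.4 kcal/mol: this step lies inside that span. What carries over to a next step computed alike is the barrier at B3LYP-D3(BJ)/def2-SVP plus the class's median, with an allowance of 2.1 kcal/mol, as an estimate of the barrier at ωB97M-V/def2-TZVP: it held in eight of ten or more of these steps. Taken as it is, this step's barrier at B3LYP-D3(BJ)/def2-SVP misses the one at ωB97M-V/def2-TZVP by 1.7 kcal/mol; the sum with the median, 92.4 kcal/mol, is 0.7 kcal/mol off, within the allowance. This step is one of the 46 steps counted.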